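On seeing the ring `C[C:2]1(C)[O:1][O:5][NH:4][CH2:3]1`, the forecaster thought of a cycloaddition run backwards. The drawn structures show a five-membered ring holding two oxygens and a nitrogen next to each other. C2 carries two methyl groups and O1, while C3 is a plain methylene carbon joined to N4. For the ring to come apart into `C[C:2](C)=[O+:1][O-:5]` and `[CH2:3]=[NH:4]`, N4-O5 breaks and C2-C3 breaks. In the fragments as drawn, C3-N4 rises to a double bond and C2-O1 rises to a double bond.

The forecaster reasoned that the forward cycloaddition of these two fragments would release a lot of energy, so that the splitting of the ring should cost a lot. From that cost it expected a late transition state, one that would already look like the two separate fragments. Both breaking bonds should then be stretched well past their normal lengths.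

On the two lengths, the forecaster argued that the methyl groups on C2 would steady the positive character growing there and should let C2-C3 loosen readily. The forecaster judged that the negative charge gathering on O5 would find only weak support, so that N4-O5 should be the less stretched of the two. It therefore expected the carbon-carbon gap to be the longer one at the saddle point.

On the barrier, the forecaster thought that the weak bonds between the ring's oxygens and nitrogen should take something off the cost. It reasoned that the high-energy charged fragment would nonetheless keep the climb a serious one.

Now to the computed structures, starting with the ring itself. The optimised starting point has N4-O5 measuring 1.35 Å at the reactant end of the path and C2-C3 measuring 1.58 Å. At the saddle point, which carries a single imaginary frequency of 390i cm-1, the nitrogen-oxygen contact shows N4-O5 measuring 2.14 Å at the transition state. The forecast of 1.95 Å for N4-O5 is 0.19 Å shorter than the calculated value. The carbon-carbon contact is found as C2-C3 measuring 2.10 Å. For this second distance, the forecast of 2.25 Å for C2-C3 is 0.15 Å longer than the calculated value and counts as a hit. The guess that N4-O5 would be the less stretched of the two does not hold, however: it has lengthened more than C2-C3.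

How far along are the bonds at that point? A word on definitions is needed here: bond orders are Wiberg bond orders in the IAO basis and charges are IAO charges, at B3LYP-D3(BJ)/def2-SVP. By that count, N4-O5 stands at 71% of its change in bond order at the transition state, and C2-C3 stands at 58% of its change in bond order. The calculation adds that on average the two breaking bonds stand at 64% of their change in bond order. The bonds that stay in the fragments appear as C3-N4 with a bond order of 1.60 and C2-O1 with a bond order of 1.22. As to where the saddle point sits along the way, the blind forecast that the transition state would be late holds: the transition state is late.

What remains is the price of getting there. For the energies, what follows is electronic energy at ωB97M-V/def2-TZVP on geometries from B3LYP-D3(BJ)/def2-SVP in the gas phase wherever nothing else is named, with each barrier counted from the minimum at the reactant end of the path. For the step as a whole the calculation finds a reaction energy of 23.7 kcal/mol in electronic energy between the minima at the two ends of the path at ωB97M-V/def2-TZVP//B3LYP-D3(BJ)/def2-SVP in the gas phase. The climb to the saddle point comes out as a barrier of 46.8 kcal/mol in electronic energy above the minimum at the reactant end of the path at ωB97M-V/def2-TZVP//B3LYP-D3(BJ)/def2-SVP in the gas phase. Set against that height, the blind forecast of 38.0 kcal/mol for the barrier in electronic energy above the minimum at the reactant end of the path at ωB97M-V/def2-TZVP//B3LYP-D3(BJ)/def2-SVP in the gas phase lies 8.8 kcal/mol under the calculated value.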